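On the alkene `[CH2:6]=[C:3](C)C=O`, C3 carries a methyl group and a formyl group, and its partner C6 is a methylene end with two hydrogens and no substituent. On the azide `N#CC[N:4]=[N+:2]=[N-:8]`, N4 carries a cyanomethyl group, whose methylene carbon links N4 to the cyano group; N2 is the central nitrogen and N8 the terminal one, with no substituent. As drawn, N2 bears a formal positive charge and N8 a formal negative charge, and two double bonds join the chain N4, N2, N8.

The two molecules join across both ends of that chain. The new bond N4-C6 forms between the substituted nitrogen and the methylene end, and in the same step the new bond N8-C3 forms between the terminal nitrogen and the substituted carbon. N4-N2 drops to a single bond, and C6-C3 drops to a single bond. At the transition state the reacting atoms form a ring of five atoms.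

The product `C[C@@:3]1(C=O)[CH2:6][N:4](CC#N)[N:2]=[N:8]1` contains a ring of five atoms, running from C3 through N8, N2, N4 and C6 back to C3. C3 is now a ring carbon with four different groups: the methyl and formyl groups stay on it, and its other two bonds go to N8 and C6. It is a stereocentre, drawn with one configuration. C6 is a ring methylene between C3 and N4. N4 keeps the cyanomethyl group, with the cyano group intact at its end, and N8 is joined to N2 by a double bond. The product is drawn with no formal charges.

This reaction's class has a card, which rests on 46 reactions of our own computing; each is, as drawn, a 1,3-dipolar cycloaddition of an azide to an alkene, and has a path that joins its two ends; all of them are computed here along the path that bonds the substituted carbon of the alkene to the terminal nitrogen of the azide, and pair an azide with a 1,1-disubstituted alkene. At ωB97M-V/def2-TZVP//B3LYP-D3(BJ)/def2-SVP in the gas phase, all energies are electronic; a barrier counts from the separated molecules. The card's median barrier is 19.2 kcal/mol, and eight of ten of its barriers lie between 15.7 kcal/mol and 22.0 kcal/mol. As an estimate for a member left out, the median of the others has a mean absolute error of 2.5 kcal/mol; for 33% of the members it lies within two kcal/mol. Made without this reaction, the estimate is 19.2 kcal/mol. Calculated, the barrier is 18.5 kcal/mol. This barrier lies inside the span in which eight of ten of the card's barriers lie. The estimate came out 0.7 kcal/mol too high, a miss smaller than the card's mean error of 2.5 kcal/mol. At the saddle point, N4-C6: between 2.02 Å and 2.18 Å in eight of ten of the card's reactions, 2.14 Å by the card's estimate, 2.08 Å in the calculation; N8-C3: between 2.14 Å and 2.28 Å in eight of ten of the card's reactions, 2.18 Å by the card's estimate, 2.30 Å in the calculation. The saddle point is early, judged by how far the bond changes have come.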